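The bonds to be made and broken are named by the labels in `Br[C:1]#[N+:7][O-:9].COC(=O)[C:5](Cl)=[CH2:4]>>COC(=O)[C@@:5]1(Cl)[O:9][N:7]=[C:1](Br)[CH2:4]1`. As drawn, from left to right, this step is a 1,3-dipolar cycloaddition of a nitrile oxide to an alkene. Two new bonds have to be made, C1-C4 and O9-C5, and no bond has to be broken outright. The nitrile oxide `[O-:9][N+:7]#[C:1]Br` is a chain of three heavy atoms, C1, N7 and O9, with a bromine on C1. It is drawn with a triple bond between C1 and N7, a positive formal charge on N7 and a negative formal charge on O9, and it carries no net charge. The alkene `[CH2:4]=[C:5](Cl)C(=O)OC` is an acrylate ester. Its double bond joins a methylene end, C4, to C5, which carries a chlorine and the methyl ester group and no hydrogen. The new bonds join the two ends of the chain to the two ends of the alkene: C1 is paired with the methylene end C4, and O9 with the substituted carbon C5. In the same step C1-N7 drops to a double bond and C4-C5 drops to a single bond. At the saddle point the reacting atoms form a ring of five atoms, and the ester's carbonyl group there lies s-cis to the reacting C4-C5 double bond. The product `COC(=O)[C@:5]1(Cl)[CH2:4][C:1](Br)=[N:7][O:9]1` holds a new ring of five atoms closed by the two new bonds, and the formal charges on N7 and O9 are gone. C1 keeps its bromine, and C5 now bears O9 beside its chlorine and ester group; it is drawn as a stereocentre of one configuration. The geometries come from B3LYP-D3(BJ)/def2-SVP; the barriers, electronic energies in the gas phase, count from the separated molecules. 3.2 kcal/mol at B3LYP-D3(BJ)/def2-SVP, 8.5 kcal/mol at ωB97M-V/def2-TZVP: this step's barrier moves by +5.3 kcal/mol between the two. Its class, 1,453 steps computed alike, has a median of +4.9 kcal/mol for that change, with eight of ten from +3.8 kcal/mol to +5.7 kcal/mol: this step lies inside that span. In eight of ten or more of these steps the class's median, added to the barrier at B3LYP-D3(BJ)/def2-SVP, gave the barrier at ωB97M-V/def2-TZVP to within 1.1 kcal/mol: on a next step of the class computed alike allow for that much. This step's own sum, 8.1 kcal/mol, misses its barrier at ωB97M-V/def2-TZVP by 0.4 kcal/mol: within the allowance.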